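Bonds to make and break, by label, in `OCC#C[C@@H]1[NH:6][CH2:7]1>>OCC#C[C@@H]1[NH2+:6][CH-:7]1`: N6-H7 and C7-H7. What changes in this step is this: a hydrogen-nitrogen bond forms and a carbon-hydrogen bond breaks; the class of this step holds steps that start from one molecule, taken from two public data sets and computed anew, that share one pattern of such changes with it. The class takes in which changing bonds share an atom and leaves out all else in a structure; in size the members go up to 9 non-hydrogen atoms. The reactant is a neutral aziridine, a three-membered ring of one nitrogen and two carbons. N6 is that nitrogen: a secondary amine nitrogen bonded to both ring carbons and carrying one hydrogen. C7 is the methylene carbon of the ring, and H7 is one of its two hydrogens. The third ring member has no label. It is a stereocentre that carries one hydrogen and the side chain. Counting from the ring, that chain runs through the two carbons of a triple bond to a methylene carbon carrying a hydroxyl group. Beyond the ring bonds, N6 and C7 carry hydrogen and nothing else, and neither bears the side chain. N6 and C7 are ring neighbours, and H7 is the atom shared by the two changing bonds. In the product, the new N6-H7 bond leaves N6 with two hydrogens and a formal positive charge. With C7-H7 lost, C7 bears one hydrogen and a formal negative charge. Both barriers count from the minimum at the reactant end of the path, at B3LYP-D3(BJ)/def2-SVP in the gas phase, with geometries and harmonic frequencies of that level; in this class one molecule passes through the saddle point. No vibration is ever at rest; what all of them keep at absolute zero is the zero-point energy, and its change enters the barrier. -3.5 kcal/mol: that is the correction of this step, whose barrier is 78.5 kcal/mol in electronic energy and 75.0 kcal/mol with zero-point energy. 197 steps counted for the class: a median correction of -3.7 kcal/mol, four in five between -4.3 kcal/mol and -3.2 kcal/mol; this step's correction lies inside that range. For a further step of the class: its electronic barrier less 3.7 kcal/mol, margin 0.6 kcal/mol: enough in at least four of five counted steps. Tried on this step: 78.5 kcal/mol with 3.7 kcal/mol taken off comes to 74.8 kcal/mol; the calculation gives 75.0 kcal/mol: 0.2 kcal/mol off, inside the margin.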